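`CC[C@@H:8]1[O:6]CC[CH2:5]1`

How do I read this step of a ring ether with an ethyl group on it, and what becomes of its barrier? Let us take it slowly, from the drawing. C8 carries an ethyl group and the hydrogen H8, and it is bonded to the ring oxygen O6 and the ring methylene carbon C5: `CC[C@@H:8]1[O:6]CC[CH2:5]1>>CC[C-:8]=[O+:6]CC[CH3:5]`. In this step a carbon-hydrogen bond forms, a carbon-carbon bond breaks, a carbon-hydrogen bond breaks and a carbon-oxygen single bond becomes a double bond; the steps of its class, steps that start from one molecule, taken from two public data sets and computed anew, all share this pattern of bonds between the same elements. The sorting looks at the changing bonds and at which of them share an atom, at nothing beyond in the molecule; the members hold up to 10 non-hydrogen atoms.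

The reactant is one neutral molecule, a saturated five-membered ring of four carbons and one oxygen, and the ethyl group on C8 is its one substituent. The C8-H8 bond breaks and the C5-H8 bond forms, so H8 ends up on C5. The C8-C5 bond breaks in the same step, and this is a ring bond, so the ring opens. C8-O6 rises to a double bond. At the saddle point three of the four named atoms form a ring, and the fourth lies outside it. The product is an open chain: C8 now bears the ethyl group, a formal negative charge and the double bond to O6, while O6 bears a formal positive charge and an unbranched three-carbon chain, with C5 as its new terminal methyl group.

Both barriers count from the minimum at the reactant end of the path, at B3LYP-D3(BJ)/def2-SVP in the gas phase, with geometries and harmonic frequencies of that level; in this class one molecule passes through the saddle point. The energy that vibrations keep at absolute zero, the zero-point energy, differs between starting point and saddle point: that difference is added to the electronic barrier. A correction of -4.5 kcal/mol leads from this step's barrier of 85.3 kcal/mol in electronic energy to 80.8 kcal/mol with zero-point energy. -4.3 kcal/mol is the median correction over 199 of the class's steps, and -5.3 kcal/mol to -3.2 kcal/mol holds four in five of them; the step told here lies inside that range. The rule to carry over: electronic barrier less 4.3 kcal/mol gives the barrier with zero-point energy, within 1.1 kcal/mol for at least four in five counted steps. For this step the median correction gives 81.0 kcal/mol, the computed barrier 80.8 kcal/mol: a gap of 0.2 kcal/mol, inside the margin.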